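Exam question: for the step below, name the bonds that change, then follow the path and say where the transition state lies, how high it is and how the two new bonds relate to each other.

Answer: at the reactant end of the path the two partners carry all their bonds as drawn on the left of `COC(=O)[C:7](C)=[N+:1]=[N-:2].COC(=O)OC[C:4]#[CH:8]>>COC(=O)OC[C:4]1=[CH:8][N:2]=[N:1][C@@:7]1(C)C(=O)OC`. In the diazo partner, C7 bears a methyl group and a methyl ester group and is doubly bonded to N1, which is doubly bonded to the terminal N2; N1 has the positive formal charge and N2 the negative one. In the alkyne, C4 and C8 share a triple bond; C8 bears one hydrogen, and C4 bears the methylene group that leads to the methyl carbonate group.

As drawn, from left to right, this step is a 1,3-dipolar cycloaddition of a diazo compound to an alkyne.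

Reading across the arrow, two bonds form, C7-C4 and N2-C8. The product as drawn holds a ring of five atoms, in the sequence C4, C8, N2, N1, C7. C7-N1 drops to a single bond. The drawing shows C4-C8 triple on the left and double on the right, and N1-N2 double on both sides. C7 keeps its methyl and ester groups in the ring.

The drawing leaves open the energy along the path and the timing of the two new bonds. For the energies, the setting, unless another is named: electronic energy, B3LYP-D3(BJ)/def2-SVP, the gas phase, with a barrier measured from the complex of the two partners. For the bonds, charges are IAO charges and bond orders are Wiberg bond orders in the IAO basis.

On the climb, the atoms to look at are C7 with C4 and N2 with C8. 24% into the stretch of the path in which the bonds change, the electronic energy at B3LYP-D3(BJ)/def2-SVP in the gas phase stands at 17.6 kcal/mol above the complex of the two partners; C7-C4 is 2.42 Å long (bond order 0.16), N2-C8 is 2.30 Å long (0.19).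

Where does the transition state lie? The transition state is reached at 36% of the stretch of the path in which the bonds change. The climb to it comes out as a barrier of 19.3 kcal/mol at B3LYP-D3(BJ)/def2-SVP in the gas phase, in electronic energy, above the complex of the two partners. Beside it stands a barrier of 21.4 kcal/mol at ωB97M-V/def2-TZVP//B3LYP-D3(BJ)/def2-SVP in the gas phase, in electronic energy, above the complex of the two partners.

How far have the two forming bonds come at that point? The two forming bonds have made 28% of their change in bond order at the transition state, on average: by that measure (under 40% early, over 60% late) it is early; where it lies on the way, in per cent of the stretch, is another measure.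

Which of C7-C4 and N2-C8 has come further there? At the transition state, N2-C8 and C7-C4 are about equally far along.

And along the path, do these two bonds change one after the other or together? Along the path C7-C4 and N2-C8 change together. Bond by bond, C7-C4 has made half of its change by 52% of the stretch of the path in which the bonds change, and N2-C8 has made half of its change by 53% of that stretch. Along the path the bonds change in one stage.

The bonds to look at beyond the transition state are again C7-C4 and N2-C8. 98% into the stretch of the path in which the bonds change, the electronic energy at B3LYP-D3(BJ)/def2-SVP in the gas phase stands at 30.5 kcal/mol below the complex of the two partners; C7-C4 is 1.61 Å long (bond order 0.92), N2-C8 is 1.52 Å long (1.03).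

The path goes on beyond the point at 98% of that stretch: the energy there is still 10.2 kcal/mol above the minimum at the product end of the path. The calculation gives a reaction energy of -40.7 kcal/mol at B3LYP-D3(BJ)/def2-SVP in the gas phase, in electronic energy, between the minima at the two ends of the path.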